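`[CH2:7]=[N+:9]=[N-:4].COC(OC)[CH:2]=[C:8](C)C>>COC(OC)[C@@H:2]1[CH2:7][N:9]=[N:4][C:8]1(C)C`

`[CH2:7]=[N+:9]=[N-:4].CC(C)C[CH:2]=[C:8](C)C>>CC(C)C[C@@H:2]1[CH2:7][N:9]=[N:4][C:8]1(C)C`

As drawn, from left to right, either reaction is a 1,3-dipolar cycloaddition of a diazo compound to an alkene.

Common to the dimethoxymethyl member and the isobutyl member is the diazomethane partner, a chain of three atoms: the methylene carbon C7, the central N9 with a formal positive charge, and the terminal N4 with a formal negative charge. Also common is the core of the alkene partner: C2 carries one hydrogen and is double-bonded to C8, which carries two methyl groups. In both members two bonds form, C7-C2 and N4-C8. C7-N9 drops to a single bond, and C2-C8 drops to a single bond. The one group that differs stands on C2, an atom that gains a bond. In the dimethoxymethyl member this group is a carbon carrying one hydrogen and two methoxy groups; in the isobutyl member it is a methylene carbon attached to a carbon carrying one hydrogen and two methyl groups. No bond within the varied group forms or breaks. Each product is a neutral five-membered ring of C2, C7, N9, N4 and C8, in which N9 and N4 are joined by a double bond, C8 keeps its two methyl groups, and C2, drawn as a stereocentre, keeps the varied group.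

Each structure is the one optimised in the gas phase, with the solvent model added by a single-point calculation; gaps of 1.0 kcal/mol or less are left uncalled; every barrier below is an electronic energy at B3LYP-D3(BJ)/def2-SVP; the zero of both barriers is the separated molecules.

For the dimethoxymethyl member the barrier in the gas phase is 13.8 kcal/mol, for the isobutyl member it is 16.4 kcal/mol; the gap is 2.6 kcal/mol, and the lower barrier is the dimethoxymethyl member's.

The barriers in a conductor-like polarizable continuum model of toluene are 14.3 kcal/mol for the dimethoxymethyl member and 16.9 kcal/mol for the isobutyl member; the gap is 2.6 kcal/mol, and the lower barrier is the dimethoxymethyl member's.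

Set against the gas phase, the conductor-like model of toluene moves the dimethoxymethyl member's barrier by +0.5 kcal/mol and the isobutyl member's by +0.5 kcal/mol: taken as the isobutyl member's barrier less the dimethoxymethyl member's, the gap is +2.6 kcal/mol before the change and after, the same to the tenth.

Among 143 counted pairs that 163 reactions of the class form, a single barrier moves by a median of 0.5 kcal/mol, the gap of a pair by a median of 0.3 kcal/mol, signs left aside; eight of ten gaps stay within 0.6 kcal/mol; where the gap is called in the gas phase, in 119 pairs, the order holds in the conductor-like model of toluene in 118, turns in none and is too close to call in 1; the class's count takes in this pair too.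

If a further pair of this class is in question, the gap in the conductor-like model of toluene is estimated as the gap in the gas phase, plus or minus 0.6 kcal/mol in eight cases of ten; the barriers themselves move somewhat further: 0.5 kcal/mol in the median against 0.3 kcal/mol, less than twice as far; these numbers are on the change of medium alone, not on how true the continuum model is.

The gap of this pair moves by 0.0 kcal/mol, which lies within the 0.6 kcal/mol that covers eight cases of ten; and the order stands: the lower barrier is the dimethoxymethyl member's in the gas phase and in the conductor-like model of toluene.

How often such an estimate holds was counted on some computed cases of the class; for further cases it may hold less often.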